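Between `CC(=O)/[CH:3]=[N+:8](/C)[O-:4]` and `N#C/[CH:1]=[CH:5]\C#N` two bonds have to be made, C3-C1 and O4-C5. No bond is drawn as breaking outright: C3-N8 drops to a single bond and C1-C5 drops to a single bond. The new ring holds five atoms: C3, C1, C5, O4 and N8.

Both paths start from the same two molecules, and the same atoms end up bonded. What, then, is left to tell them apart? Only the name of the approach. The endo path leads to `CC(=O)[C@@H:3]1[C@@H:1](C#N)[C@@H:5](C#N)[O:4][N:8]1C`, the exo path to `CC(=O)[C@H:3]1[C@@H:1](C#N)[C@@H:5](C#N)[O:4][N:8]1C`, and these two drawings differ in the configuration at C3. On the endo path the cyano group on the alkene points to the side of the dipole's middle atom; on the exo path it points away from it. Both transition states have the carbonyl group on C3 s-trans.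

A sceptic needs to know two things before saying anything about this fork. How long are the forming bonds at each transition state? And how high is each barrier?

Geometry comes first. Start with the endo path, where the optimised structure has 2.08 Å for C3-C1 and 1.97 Å for O4-C5 at the endo transition state. The exo path comes next, with 2.12 Å for C3-C1 and 1.97 Å for O4-C5 at the exo transition state.

Now the energies, and a convention is needed before any of them can be read: energies are given in electronic energy at ωB97M-V/def2-TZVP//B3LYP-D3(BJ)/def2-SVP in the gas phase and a barrier is counted from the separated molecules, unless something else is named. Do the two barriers differ at all, once both are counted from the same starting molecules? In the calculation, going from the exo path to the endo path lowers the barrier in electronic energy above the separated molecules at ωB97M-V/def2-TZVP//B3LYP-D3(BJ)/def2-SVP in the gas phase by 3.1 kcal/mol, from 11.2 kcal/mol to 8.1 kcal/mol. With that gap in hand, the endo path is favoured over the exo path, of the paths computed.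

What separates the two transition states? Each measure has to be checked on its own, and one definition comes in here: by bond order is meant the Wiberg bond order in the IAO basis, at B3LYP-D3(BJ)/def2-SVP. Start with the distances, bond by bond. C3-C1 at the endo transition state, 2.08 Å, is shorter than that bond at the exo transition state, 2.12 Å. And the remaining measures of the two saddle points? The two paths are about the same in the O4-C5 distance, the mean share of their change in bond order that the two forming bonds have made and the synchronicity, all at the transition state.

Within each path, does one of the new bonds run in front of the other? C3-C1 and O4-C5 are about equally far along at the endo transition state, and at the exo transition state, C3-C1 and O4-C5 are about equally far along. Where along the reaction coordinate does the saddle point stand? The transition state is central in both paths.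

What remains to be asked of the two ends of the paths, the drawn products? The reaction energy in electronic energy between the separate, relaxed molecules of the two sides at ωB97M-V/def2-TZVP//B3LYP-D3(BJ)/def2-SVP in the gas phase on the endo path, -29.8 kcal/mol, is lower than that on the exo path, -23.5 kcal/mol.

One check is still open: does the gap in the barriers appear at the level used for the geometries as well? The barrier in electronic energy above the separated molecules at B3LYP-D3(BJ)/def2-SVP in the gas phase on the endo path, 5.4 kcal/mol, is lower than that on the exo path, 8.2 kcal/mol.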